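The forecaster thought at once of an exchange: two oxygens would swap places over one carbon-carbon bond. Here is what you can read off the drawing yourself. The reactant is `C[CH:4]([OH:5])[C:6]1(C)C[O:7]1`, and the product is `C[CH:4]1[O:7]C[C:6]1(C)[OH:5]`. In the reactant O7 sits in a three-membered ring and O5 belongs to a hydroxyl group on C4. In the product O7 sits in a four-membered ring and the hydroxyl oxygen is attached to C6. Four bonds change between the two drawings. C6-O5 forms and C4-O7 forms. C6-O7 breaks and C4-O5 breaks. The four reacting atoms make a ring of four at the saddle point.

What did the forecaster make of the cost? The forecaster reasoned that both oxygens would have to migrate at once. It reasoned that no acidic or basic site could assist. The opening of the small ring was expected to help only a little, since the forecaster judged the product ring to be a tense one too. The two methyl groups should, in the forecaster's view, steady some positive character at the carbons. The forecaster thought that this could not pay for two carbon-oxygen bonds. A high barrier was therefore expected.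

And where would the transition state sit? The forecaster assumed that the two sides would lie close in energy, so it expected a central transition state. Both breaking bonds should be stretched beyond their usual length. The forecaster pictured C4-O5 as an ordinary exocyclic bond and expected it to be the more stretched one. C6-O7 was expected to come out slightly shorter than that.

Now you can turn to the calculation.

The saddle point and the energies are the RGD1 data set's: electronic energies at B3LYP-D3/TZVP in the gas phase, each side as the set optimised it. The set assigned the saddle point to this reaction with a trained classifier and reports no path followed from it at a DFT level. Bond orders (Wiberg, IAO basis) and IAO charges are ours, at B3LYP-D3(BJ)/def2-SVP on the set's geometries.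

How do the four bonds look at the saddle point? The geometry has lengths of 1.76 Å for C6-O5 and 2.32 Å for C4-O7 and 2.04 Å for C6-O7 and 1.91 Å for C4-O5 at the transition state. The forecast that C4-O5 would be the more stretched breaking bond does not hold: C6-O7 comes out longer. On the two breaking bonds: the bond order of C6-O7 at the transition state, 0.23, is smaller than that of C4-O5, 0.42. On the two forming bonds: the bond order of C6-O5 at the transition state, 0.53, is larger than that of C4-O7, 0.25. How far has the whole set come? By the calculation, the four forming and breaking bonds have made 53% of their change in bond order on average at the transition state, and it gives a synchronicity of 0.82 at the transition state.

How high is the climb? The calculation gives a 66.5 kcal/mol barrier above the reactant. Between the two sides it gives a reaction energy of -2.9 kcal/mol. For the way back it gives a reverse barrier of 69.4 kcal/mol above the product.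

You now have what you need to go through the items one by one. On the ring bond of the reactant: the blind forecast of 1.90 Å for C6-O7 at the transition state is 0.14 Å shorter than the calculated value and counts as a hit. On the hydroxyl bond: the forecast of 1.95 Å for C4-O5 is 0.04 Å longer than the calculated value and counts as a hit. On the position of the saddle point: the blind forecast that the transition state would be central holds: the transition state is central. On the height: the blind forecast of 52.0 kcal/mol for the barrier lies 14.5 kcal/mol under the calculated value.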